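Groups first, energies after. The step as drawn is `C[C:5](=[CH2:1])[CH-:2][N+:3]#[C:6]c1ncco1>>C[C:5]1=[CH:2][N:3]=[C:6](c2ncco2)[CH2:1]1`. C6 carries the oxazole ring and is tied to N3 by the triple bond of the drawing. N3 bears the positive charge. C2, next to it, bears the negative charge and one hydrogen. C5 carries a methyl group; it is joined to C2 on one side and by a double bond to the methylene end C1 on the other. So the chain runs C6, N3, C2, C5, C1, with the oxazole ring at one end and two hydrogens at the other.

Now the right-hand side. The product holds a five-membered ring with one nitrogen in it. The oxazole ring still stands on C6, and the methyl group on C5. Both formal charges are gone. The new bond is C6-C1. C5-C1 drops to a single bond, N3-C6 drops from a triple to a double bond, and C2-C5 gains double-bond character.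

The step drawn here, read from left to right, is a 1,5-electrocyclisation of a C-vinyl nitrile ylide.

That settles the structures, and three questions stay open. How high is the barrier at the level that found the geometry? What does each other level give for the barrier and the reaction energy? How far does each barrier stand from the first one?

The saddle point and the minima on both sides were optimised at B3LYP-D3(BJ)/def2-SVP, and every other level I use is a single point on those geometries. The level here is B3LYP-D3(BJ)/def2-SVP in the gas phase and the kind of energy electronic energy, save where another is named; a barrier is measured from the reactant at its lowest located minimum. I take the geometry's own level first, and the calculation gives a 14.6 kcal/mol barrier in electronic energy above the reactant at its lowest located minimum at B3LYP-D3(BJ)/def2-SVP in the gas phase. For the whole step I write down a reaction energy in electronic energy between the reactant and the product, each at its lowest located minimum at B3LYP-D3(BJ)/def2-SVP in the gas phase that comes to -43.2 kcal/mol.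

I keep the geometries and change the level, beginning with B3LYP/6-31G(d). The step now has a 14.0 kcal/mol barrier in electronic energy above the reactant at its lowest located minimum at B3LYP/6-31G(d)//B3LYP-D3(BJ)/def2-SVP in the gas phase. Beside it I note a reaction energy in electronic energy between the reactant and the product, each at its lowest located minimum at B3LYP/6-31G(d)//B3LYP-D3(BJ)/def2-SVP in the gas phase that comes to -44.6 kcal/mol. In electronic energy in the gas phase, the change from B3LYP-D3(BJ)/def2-SVP to B3LYP/6-31G(d)//B3LYP-D3(BJ)/def2-SVP moves the barrier, counted from the reactant at its lowest located minimum, by 0.6 kcal/mol, which counts as about the same.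

Next comes ωB97X-D/def2-SVP, which keeps the basis set of the geometry's level. Here I have a 14.9 kcal/mol barrier in electronic energy above the reactant at its lowest located minimum at ωB97X-D/def2-SVP//B3LYP-D3(BJ)/def2-SVP in the gas phase. The step also comes with a reaction energy in electronic energy between the reactant and the product, each at its lowest located minimum at ωB97X-D/def2-SVP//B3LYP-D3(BJ)/def2-SVP in the gas phase that comes to -50.6 kcal/mol. In electronic energy in the gas phase, the change from B3LYP-D3(BJ)/def2-SVP to ωB97X-D/def2-SVP//B3LYP-D3(BJ)/def2-SVP moves the barrier, counted from the reactant at its lowest located minimum, by 0.3 kcal/mol, which counts as about the same.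

Two levels remain, and they share one basis set. I take PBE0-D3(BJ)/def2-TZVP now. It yields a 12.9 kcal/mol barrier in electronic energy above the reactant at its lowest located minimum at PBE0-D3(BJ)/def2-TZVP//B3LYP-D3(BJ)/def2-SVP in the gas phase. I set down a reaction energy in electronic energy between the reactant and the product, each at its lowest located minimum at PBE0-D3(BJ)/def2-TZVP//B3LYP-D3(BJ)/def2-SVP in the gas phase that comes to -49.2 kcal/mol as well. In electronic energy in the gas phase, the change from B3LYP-D3(BJ)/def2-SVP to PBE0-D3(BJ)/def2-TZVP//B3LYP-D3(BJ)/def2-SVP lowers the barrier, counted from the reactant at its lowest located minimum, by 1.7 kcal/mol.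

Last comes a 12.7 kcal/mol barrier in electronic energy above the reactant at its lowest located minimum at ωB97M-V/def2-TZVP//B3LYP-D3(BJ)/def2-SVP in the gas phase. With it goes a reaction energy in electronic energy between the reactant and the product, each at its lowest located minimum at ωB97M-V/def2-TZVP//B3LYP-D3(BJ)/def2-SVP in the gas phase that comes to -50.6 kcal/mol. In electronic energy in the gas phase, the change from B3LYP-D3(BJ)/def2-SVP to ωB97M-V/def2-TZVP//B3LYP-D3(BJ)/def2-SVP lowers the barrier, counted from the reactant at its lowest located minimum, by 1.9 kcal/mol.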